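Begin at the reactant end of the path, before any bond has started to change. Here is the reaction as drawn: `CC1(C)C[C@H:3]2[CH:4]=[N:8][C@:2]1(C)[N:5]=[N:1]2>>CC1(C)C[CH:3]=[CH:4][N:8]=[C:2]1C.[N:1]#[N:5]`. As drawn, from left to right, this step is a retro-Diels-Alder loss of dinitrogen from the bicyclic adduct of an azine and an alkene.

What are you looking at on the left? Take the reactant atom by atom. C2 and C3 are its two bridgeheads, and three bridges of two atoms each run between them. One bridge is N5 and N1, joined by a double bond, with N5 on C2 and N1 on C3. The second bridge is N8 and C4, also joined by a double bond, with N8 on C2 and C4 on C3. The third bridge is all carbon: a quaternary carbon carrying two methyl groups, bonded to C2, and a methylene group, bonded to C3.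

What sits on the reacting atoms? C2 bears a methyl group of its own and no hydrogen, and its neighbour in the carbon bridge holds the other two methyl groups. C3 bears one hydrogen, and its neighbour in that bridge is the methylene group. C4 bears one hydrogen. N1, N5 and N8 carry no substituent beyond their ring bonds.

Now, which bonds go? Two bonds break: C2-N5 and N1-C3. Those two cuts free the whole bridge of N5 and N1 as dinitrogen, `[N:1]#[N:5]`, and N5-N1, double in the reactant, is a triple bond there.

And what happens to the atoms left behind? C2-N8 rises to a double bond. C4-N8 drops to a single bond. C3-C4 rises to a double bond. The other product is `C[C:2]1=[N:8][CH:4]=[CH:3]CC1(C)C`, a single six-membered ring with one nitrogen in it, and the carbon bridge with its two methyl groups stands in that ring unchanged. C2 keeps its methyl group. Read along the chain C3, C4, N8, C2 in this product, and you meet a double bond, a single bond and a double bond.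

At B3LYP-D3(BJ)/def2-SVP in the gas phase: electronic energies, counted from the minimum at the reactant end of the path; a bond's progress is the share made of its change in Wiberg bond order between the path's two ends. This step's barrier is 6.8 kcal/mol and its reaction energy -35.1 kcal/mol. The saddle point in numbers: C2-N5 1.80 Å (bond order 0.58) and N1-C3 1.83 Å (bond order 0.57). On the mean the two breaking bonds have come 38% of their way at the saddle point; the 376 steps of its class computed alike show a median of 39%, eight of ten between 36% and 42%: this step lies inside that span. Halved at the median of their reaction energies, -35.3 kcal/mol, these steps show a median of 38% at the saddle points of the more downhill half and of 39% in the other half: within a point of each other: in this class the two halves do not part; this step is of the less downhill half. Its class beside two others computed alike, in the order of their median reaction energies; each gives that median and the median of how far the bonds have come at the saddle points: this step's class, 376 steps: -35.3 kcal/mol, 39%; a haloboration of an alkyne, boron and the halogen adding to one side over four centres, 35 steps: -12.2 kcal/mol, 41%; a [2+2] cycloreversion of a 4-alkylidene beta-lactone to two ketenes, 54 steps: +24.5 kcal/mol, 57%. Within 3 points of the median of this step's class: there lie eight of ten or more of its steps, and so much a next step of the class has to allow for.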